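Look at the drawn structures before anything else: `s1cc(cc1)C(N[C@@H]1[C@@H]([OH:3])C(C)(Oc2c1cc(C(=O)C)cc2)C)=O.c1n(c[n+:7]([C:1](=O)C)c1)C.CC(C([O-:4])=O)C>>CC(c1ccc2c([C@@H]([C@H](C(O2)(C)C)[O:3][C:1](C)=O)NC(=O)c2ccsc2)c1)=O.C(C([OH:4])=O)(C)C.c1[n:7]ccn1C`. On the left, the substrate carries the hydroxyl group O3-H3 on the carbon next to the one bearing the amide nitrogen. The acetyl methylimidazolium has its acetyl carbon C1 bonded to the ring nitrogen N7, and it bears a positive charge. The isobutyrate has its negative charge on O4. On the right, O3 is bonded to the acetyl group, the former H3 is bonded to O4, and the ring with N7 stands alone and uncharged. Which bonds change? O3-C1 forms and H3-O4 forms; C1-N7 breaks and O3-H3 breaks. As drawn, the step is an acyl transfer from an acyl imidazolium ion to an alcohol, with a carboxylate taking the proton.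

What would you reason from this alone? The forecaster was given the drawings, the changing bonds, the method and what was asked, but no number. The forecaster reasoned that ion pairing would bind the reactants tightly. It thought the main cost would be loosening some of that attraction for the carboxylate to turn toward the proton. It argued that a very strong acylating agent with an excellent neutral leaving group should keep the barrier down. The forecaster judged that the neighbours of the alcohol carbon would hinder approach to C1 somewhat and raise the barrier slightly.

And the transition state? The forecaster reasoned that a bare alcohol would be a poor nucleophile, so attack would need substantial deprotonation. It thought a carboxylate would be a strong base, and it expected the proton to be well advanced toward O4. The forecaster reasoned that a very electrophilic acceptor and an exothermic step would make the transition state early for the carbon-oxygen bond and would keep O3 short of full bonding to C1.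

Now to the calculation. Behind energies and structures stands a neural network potential named OrbMol v2. The potential was fitted to ωB97M-V/def2-TZVPD. Every electronic energy includes a correction from a small network trained on similar steps at the potential's target DFT level. The scale is gas-phase electronic energy, from the minimum at the start of the path; at the start of the path the molecules form a single complex.

How high is the step? The climb comes out as an activation barrier of 10.4 kcal/mol. The blind guess of 11.0 kcal/mol for the barrier came out 0.6 kcal/mol too high. Beside it stands a -17.5 kcal/mol reaction energy between the two end minima, the products lying together as one complex. The barrier counts from one arrangement and conformer of the partners, and a lower one is not ruled out.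

What about the bonds themselves? The bond orders are of Wiberg's kind, by GFN2-xTB. On the side of the breaking bonds you find C1-N7 with a bond order of 0.85 in the transition structure and O3-H3 with a bond order of 0.25. On the side of the forming bonds you find O3-C1 with a bond order of 0.29 and H3-O4 with a bond order of 0.58.

Now the lengths. For the breaking carbon-nitrogen bond you have a C1-N7 separation of 1.45 Å at the reactant end of the path, and next C1-N7 at 1.50 Å at the transition state. For the hydroxyl bond you have O3-H3 at 1.00 Å at the reactant end, and next O3-H3 at 1.35 Å at the transition state. The optimised saddle point has an O3-C1 length of 2.03 Å. The guess of 1.85 Å for O3-C1 proved 0.18 Å too short. The finished bond gives O3-C1 of length 1.35 Å at the path's end. And the proton's new bond? You have H3-O4 at 1.00 Å at the path's product end, and beside it H3-O4 at 1.10 Å in the transition state. The forecast of 1.12 Å for H3-O4 ended up 0.02 Å too long. The electronic energies contain no zero-point energy, and a hydrogen moves in this step. A hydrogen bond that is not drawn joins the former H3 to N7 at the end. At the end of this path the imidazole has left the carbon; a shallow tetrahedral adduct on the way is not ruled out at the reference level.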